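Start with the drawing: `c1ccc([N-:3][N+:5]#[CH:2])cc1.Fc1cc(F)cc([C:7]#[N:9])c1>>Fc1cc(F)cc(-[c:7]2[n:3](-c3ccccc3)[n:5][cH:2][n:9]2)c1`. What sits on the reacting atoms? On the left, N3 carries a phenyl ring and the formal negative charge, its neighbour N5 carries the formal positive charge, and C2 at the end of the chain bears one hydrogen. On the right, C7 is the cyano carbon, attached to a ring with two fluorines, and N9 is the cyano nitrogen, which carries no substituent. Which bonds must form? Look at the product: C2-N9 forms, N3-C7 forms, and the atoms C7, N3, N5, C2 and N9 close a five-membered ring. As drawn, from left to right, this step is a 1,3-dipolar cycloaddition of a nitrile imine to a cyano group.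

You will hear "the barrier" of a saddle point quoted as if it were one number. Is it? Three questions stand open. From which starting point do you count? What becomes of the number when the method changes on the same structures? And what does a surrounding continuum do to it?

Let us fix the ground first. Unless something else is named, barriers are counted from the separated molecules and given in electronic energy, in the gas phase, at ωB97M-V/def2-TZVP//B3LYP-D3(BJ)/def2-SVP. On that footing the step has a barrier that comes to 7.2 kcal/mol in electronic energy above the separated molecules at ωB97M-V/def2-TZVP//B3LYP-D3(BJ)/def2-SVP in the gas phase.

Where else can the count begin? Two partners can meet in a complex before they react, and from that zero you read a barrier that comes to 15.9 kcal/mol in electronic energy above the complex of the two partners at ωB97M-V/def2-TZVP//B3LYP-D3(BJ)/def2-SVP in the gas phase. How far apart do the two zeros lie? Counted from the complex of the two partners the barrier in electronic energy at B3LYP-D3(BJ)/def2-SVP in the gas phase is 10.6 kcal/mol higher than counted from the separated molecules. The depth of the complex is no sharp number here: in a double-zeta basis close partners borrow each other's basis functions, and that lowers both the complex and the transition state by a few kcal/mol against the separated molecules.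

Now keep the geometries and change the method. Level after level on the same structures (the saddle point and the minima on both sides, from B3LYP-D3(BJ)/def2-SVP), the barrier in electronic energy above the separated molecules in the gas phase reads 3.3 kcal/mol at B3LYP-D3(BJ)/def2-SVP, 11.8 kcal/mol at B3LYP/6-31G(d), 9.4 kcal/mol at M06-2X/def2-TZVP, 6.0 kcal/mol at ωB97X-D/def2-SVP and 7.2 kcal/mol at ωB97M-V/def2-TZVP. What does each shift come to, measured from the geometry's own level? Set against B3LYP-D3(BJ)/def2-SVP, B3LYP/6-31G(d)//B3LYP-D3(BJ)/def2-SVP raises the barrier, counted from the separated molecules, by 8.5 kcal/mol; both barriers are in electronic energy in the gas phase. Next, set against B3LYP-D3(BJ)/def2-SVP, M06-2X/def2-TZVP//B3LYP-D3(BJ)/def2-SVP raises the barrier, counted from the separated molecules, by 6.1 kcal/mol; both barriers are in electronic energy in the gas phase. Then, set against B3LYP-D3(BJ)/def2-SVP, ωB97X-D/def2-SVP//B3LYP-D3(BJ)/def2-SVP raises the barrier, counted from the separated molecules, by 2.7 kcal/mol; both barriers are in electronic energy in the gas phase.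

Last, surround the molecules with a continuum. What does it do to the count? Going from the gas phase to a conductor-like polarizable continuum model of toluene at B3LYP-D3(BJ)/def2-SVP, in electronic energy, raises the barrier, counted from the separated molecules, by 1.7 kcal/mol. In the same way, going from the gas phase to the SMD (solvation model based on density) continuum model of toluene at B3LYP-D3(BJ)/def2-SVP, in electronic energy, raises the barrier, counted from the separated molecules, by 1.4 kcal/mol. Moving on, going from the gas phase to a conductor-like polarizable continuum model of acetonitrile at B3LYP-D3(BJ)/def2-SVP, in electronic energy, raises the barrier, counted from the separated molecules, by 3.2 kcal/mol. Then, going from the gas phase to the SMD (solvation model based on density) continuum model of acetonitrile at B3LYP-D3(BJ)/def2-SVP, in electronic energy, raises the barrier, counted from the separated molecules, by 2.6 kcal/mol.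

And where does the step lead? The path has a reaction energy that comes to -69.6 kcal/mol in electronic energy between the minima at the two ends of the path at B3LYP-D3(BJ)/def2-SVP in the gas phase. The calculation finds a reaction energy that comes to -74.9 kcal/mol in electronic energy between the minima at the two ends of the path at ωB97M-V/def2-TZVP//B3LYP-D3(BJ)/def2-SVP in the gas phase.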